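In `O=[N+]([O-])c1ccc([C:1]#[N+:8][CH2-:2])cc1.N#C[C:4]#[C:3]C#N>>N#C[C:4]1=[C:3](C#N)[CH2:2][N:8]=[C:1]1c1ccc([N+](=O)[O-])cc1`, the bonds to make are C1-C4 and C2-C3, and no sigma bond has to break. The step drawn here, read from left to right, is a 1,3-dipolar cycloaddition of a nitrile ylide to an alkyne. The dipole is `O=[N+]([O-])c1ccc([C:1]#[N+:8][CH2-:2])cc1`, a three-atom unit running C1, N8, C2. As drawn, C1 is triple-bonded to N8 and carries a para-nitrophenyl group on its other side. N8 holds a formal positive charge. C2 is a methylene end with two hydrogens and a formal negative charge. The alkyne is `N#C[C:4]#[C:3]C#N`, a chain of four carbons with a nitrogen at each end. C3 and C4 are joined by the triple bond, and each carries one cyano group. This partner is symmetric as drawn, so which of its two carbons meets C1 is purely a matter of labelling. The new bonds pair the ends of the dipole with the alkyne carbons: C1 with C4, and C2 with C3. The product is `N#C[C:4]1=[C:3](C#N)[CH2:2][N:8]=[C:1]1c1ccc([N+](=O)[O-])cc1`, and what is new in it is a five-membered ring with one nitrogen. C4-C3, triple in the alkyne, is a double bond in the product. The carbon-nitrogen triple bond of the dipole is now a ring double bond, and C2 is a ring methylene between N8 and C3, with the formal charges on N8 and C2 gone.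

Gas phase, electronic energies, barriers from the complex of the two partners; the geometries come from B3LYP-D3(BJ)/def2-SVP. -0.3 kcal/mol: by so much this step's barrier moves from M06-2X/def2-TZVP, 2.7 kcal/mol, to ωB97M-V/def2-TZVP, 2.4 kcal/mol. For that change the class's median is -0.1 kcal/mol over 61 steps computed alike; eight of ten lie between -0.5 kcal/mol and +0.3 kcal/mol; this step lies inside that span. At -0.1 kcal/mol the class's median move adds little, so the allowance matters most; the class's median added to the barrier at M06-2X/def2-TZVP estimates the barrier at ωB97M-V/def2-TZVP for a next step computed alike, 0.4 kcal/mol being the allowance: among the steps counted the allowance covered eight of ten or more. By themselves this step's two barriers differ by 0.3 kcal/mol; adding the median gives 2.6 kcal/mol and leaves 0.2 kcal/mol: within the allowance. This step is itself among the 61 steps counted.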